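Question: how high is the barrier for loss of carbon monoxide from `[H]/N=C(\C#N)C(=O)N(C)O`, and how does that number depend on the level at which the energy is evaluated?

Answer. Start from the labelled reaction, `[H]/N=[C:7](\C#N)[C:2](=[O:3])[N:8](C)O>>[O+:3]#[C-:2].[H]/N=[C:7](\C#N)[N:8](C)O`. The carbonyl carbon C2 carries the oxygen O3 and sits between two neighbours. One neighbour is C7, an imine carbon that bears a cyano group and is doubly bonded to a nitrogen with one hydrogen. The other neighbour is N8, an amide nitrogen that bears a methyl group and a hydroxyl group. The products are carbon monoxide, `[C-:2]#[O+:3]`, and `[H]/N=[C:7](\C#N)[N:8](C)O`, in which N8 is joined directly to C7. To get there, C2-C7 breaks, N8-C2 breaks, and N8-C7 forms. The two atoms that held C2 are thus joined to each other while C2 leaves with O3. At the saddle point C2, C7 and N8 make up a three-membered ring of reacting atoms, and the carbon-oxygen bond C2-O3 lies outside that ring.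

The saddle point and the minima on both sides of it were optimised at B3LYP-D3(BJ)/def2-SVP; each other level enters as a single point on those structures. What is open is this. How high is the barrier at the level of the geometries? What do the other two levels give for it, and for the reaction energy? By how much does each of them differ from the geometries' own level?

As a convention, energies are given in electronic energy at B3LYP-D3(BJ)/def2-SVP in the gas phase, unless something else is named, and a barrier is counted from the minimum at the reactant end of the path. For the climb to the three-membered ring, the barrier in electronic energy above the minimum at the reactant end of the path in the gas phase, always with the saddle point and the minima on both sides as optimised at B3LYP-D3(BJ)/def2-SVP, comes to 73.5 kcal/mol at B3LYP-D3(BJ)/def2-SVP, 74.5 kcal/mol at B3LYP/def2-SVP and 71.1 kcal/mol at ωB97M-V/def2-TZVP.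

Next the reaction energies, in the same order of levels. The geometries' own level yields a reaction energy in electronic energy between the minima at the two ends of the path at B3LYP-D3(BJ)/def2-SVP in the gas phase that comes to 11.5 kcal/mol. Leaving the dispersion term aside, the calculation finds a reaction energy in electronic energy between the minima at the two ends of the path at B3LYP/def2-SVP//B3LYP-D3(BJ)/def2-SVP in the gas phase that comes to 11.4 kcal/mol. The third evaluation has a reaction energy in electronic energy between the minima at the two ends of the path at ωB97M-V/def2-TZVP//B3LYP-D3(BJ)/def2-SVP in the gas phase that comes to 2.4 kcal/mol.

Now the shifts of the barrier. For the second level, set against B3LYP-D3(BJ)/def2-SVP, B3LYP/def2-SVP//B3LYP-D3(BJ)/def2-SVP moves the barrier, counted from the minimum at the reactant end of the path, by 0.9 kcal/mol, which counts as about the same, both in electronic energy in the gas phase. For the third, set against B3LYP-D3(BJ)/def2-SVP, ωB97M-V/def2-TZVP//B3LYP-D3(BJ)/def2-SVP lowers the barrier, counted from the minimum at the reactant end of the path, by 2.5 kcal/mol, both in electronic energy in the gas phase.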